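Bonds to watch, by label, in `C/[C:3](N[CH:1]=[O:9])=[CH:5]\N>>C[C:3]12N[CH:1]1[O:9][CH:5]2N`: C3-C1, C5-O9, C3-C5 and C1-O9. In this step, as in every member of its class, a carbon-carbon bond forms, a carbon-oxygen bond forms, a carbon-carbon double bond becomes a single bond and a carbon-oxygen double bond becomes a single bond; the members are steps that start from one molecule, all from a public data set and recomputed here. Of a structure only the changing bonds, and which of them have an atom in common, decide on membership; 9 non-hydrogen atoms is the largest member's size.

The reactant is one open-chain molecule, a formamide whose nitrogen stands on C3 of an alkene. C1 is the formyl carbon, bearing one hydrogen and double-bonded to O9. C3 carries a methyl group and the amide nitrogen, and is double-bonded to C5. C5 carries one hydrogen and an amino group. The amide nitrogen bears one hydrogen and is the single atom linking the formyl carbon to the alkene. C3-C1 forms between an alkene carbon and the formyl carbon. C5-O9 forms between the other alkene carbon and the carbonyl oxygen. C3-C5 drops to a single bond, and C1-O9 drops to a single bond. The product is a bicycle: a three-membered ring of C3, the nitrogen and C1, fused along the new C3-C1 bond to a four-membered ring of C3, C1, O9 and C5. C3 now bears the methyl group, C1 its hydrogen, and C5 its hydrogen and amino group, while O9 is an ether oxygen between C1 and C5.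

Counted from the minimum at the reactant end of the path: electronic energies, gas phase, geometries from B3LYP-D3(BJ)/def2-SVP throughout. -1.8 kcal/mol: by so much this step's barrier moves from M06-2X/def2-TZVP, 69.3 kcal/mol, to ωB97M-V/def2-TZVP, 67.5 kcal/mol. The class's own record, 118 steps computed alike: a median move of -1.8 kcal/mol, eight of ten from -2.7 kcal/mol to -0.7 kcal/mol: this step lies inside that span. Take the barrier at M06-2X/def2-TZVP of a next step computed alike and add the median of its class; the barrier at ωB97M-V/def2-TZVP should lie within 1.1 kcal/mol of that: of the steps counted, eight of ten or more bear that out. Two distances for this step: 1.8 kcal/mol between its barriers at M06-2X/def2-TZVP and at ωB97M-V/def2-TZVP as they stand, 0.0 kcal/mol once the median is added (67.5 kcal/mol): the latter is within the allowance. The 118 steps counted include this step.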